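`[N-:8]=[N+:7]=[O:2].C=CC[CH:1]=[CH2:4]`

At the reacting carbons of the diene, C1 carries one hydrogen and an allyl group, and C4 is a bare methylene end: `[N-:8]=[N+:7]=[O:2].C=CC[CH:1]=[CH2:4]>>C=CC[C@@H:1]1[O:2][N:7]=[N:8][CH2:4]1`. As drawn, from left to right, this step is a 1,3-dipolar cycloaddition of nitrous oxide to an alkene. Nitrous oxide is an open chain of three atoms, with O2 on N7 and N8 at the other end; as drawn, N7 bears the formal plus charge and N8 the formal minus charge. The other partner is a five-carbon diene, and its reacting double bond is C1-C4. O2-C1 forms at the substituted carbon and N8-C4 forms at the methylene end, while O2-N7 and C1-C4 each drop to a single bond. The product has a new five-membered ring with both formal charges gone: C1 now bears O2 beside its hydrogen and the allyl group, and C4 bears N8. The two barriers told here count from the separated molecules; in this class two molecules meet at the saddle point; all at B3LYP-D3(BJ)/def2-SVP in the gas phase, the geometries and harmonic frequencies too. A barrier with zero-point energy is the electronic barrier plus the change in the energy that vibrations retain at absolute zero. This step's barrier goes from 22.6 kcal/mol in electronic energy to 23.7 kcal/mol with zero-point energy: by +1.1 kcal/mol. Counted over 284 of the class's steps, the correction has a median of +1.0 kcal/mol; the middle four fifths reach from +0.7 kcal/mol to +1.2 kcal/mol; the step told here lies inside that range. The class's lesson for a further step: electronic barrier plus 1.0 kcal/mol for the barrier with zero-point energy; a margin of 0.3 kcal/mol covered at least four in five counted steps. The rule's answer for this step is 23.6 kcal/mol, the calculated barrier 23.7 kcal/mol; they part by 0.1 kcal/mol: inside the margin.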